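In the reactant `[CH3:4][CH2:1][Se@@:8](=[O:9])c1ccc(Cl)cc1`, Se8 bears three groups: O9, joined by a drawn double bond; a chlorophenyl ring, with the chlorine para to selenium; and an ethyl chain, attached through its methylene carbon C1. The neighbouring carbon C4 is the methyl end of that chain and carries three hydrogens, one of them H4. No atom carries a formal charge as drawn.

What does the step turn this molecule into? The reaction as drawn is `Clc1ccc([Se@@:8]([CH2:1][CH3:4])=[O:9])cc1>>[CH2:4]=[CH2:1].Clc1ccc([Se:8][OH:9])cc1`.

As drawn, from left to right, this step is a selenoxide syn elimination.

Which molecules stand on the product side? There are two. One is ethene, `[CH2:4]=[CH2:1]`, built from C1 and C4, each of which ends with two hydrogens. The other is the selenenic acid `[OH:9][Se:8]c1ccc(Cl)cc1`, where Se8 has two neighbours, the ring carbon and O9. O9 is now drawn with a single bond to selenium and bears the former H4.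

Which bonds are new and which are gone? One bond is new: H4-O9 forms, as H4 passes from C4 to O9. Two bonds are gone: H4-C4 breaks and C1-Se8 breaks. Between the two carbons, C4-C1 rises to a double bond.

Each reaction energy is taken between the separate, relaxed molecules of the two sides; electronic energies in the gas phase are used throughout; the two levels differ in how the energy is computed, not in the structures: the geometries are those of B3LYP-D3(BJ)/def2-SVP.

At B3LYP/def2-SVP this step's reaction energy is -0.3 kcal/mol; at B3LYP-D3(BJ)/def2-SVP it is 5.9 kcal/mol: a shift of +6.2 kcal/mol; so the reaction energy changes sign with the level.

Within the class, over 99 counted steps, the median shift is +8.2 kcal/mol, with eight of ten between +6.4 kcal/mol and +11.7 kcal/mol; among those counted, this step lies under that span.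

On a further step of the class, the estimate of the reaction energy at B3LYP-D3(BJ)/def2-SVP is the value at B3LYP/def2-SVP plus 8.2 kcal/mol, with a margin of 3.5 kcal/mol, as far as that span reaches from the median; the margin is on the shift between the two levels alone, not on how accurate either level is.

Worked on this step, -0.3 kcal/mol plus 8.2 kcal/mol makes 7.9 kcal/mol, where B3LYP-D3(BJ)/def2-SVP gives 5.9 kcal/mol; the difference, 2.0 kcal/mol, is inside the margin; since the margin is the span's longer side, a step beyond the end nearer the median can still lie inside it.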